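`C(c1c(O)cc(C)c(OC[CH:7]=[CH2:5])[c:4]1)/C=C(\C)CC/C=C(\C)Cc1cc(C)co1`

A: The bonds to look at are C7-C4 and C5-C7, in this step: `C(c1c(O)cc(C)c(OC[CH:7]=[CH2:5])[c:4]1)/C=C(\C)CC/C=C(\C)Cc1cc(C)co1>>O1C[C@H:7]([c:4]2c(C/C=C(\C)CC/C=C(/Cc3cc(co3)C)C)c(O)cc(c12)C)[CH2:5]`.

B: What happens to each of them?

A: C7-C4 forms. C5-C7 turns into a single bond. No bond breaks as drawn. What happens here is an attack of an aryl radical on an allyl group that closes a five-membered ring.

B: What sits on the reacting atoms?

A: C4 is a ring carbon that carries the unpaired electron in the reactant. One of its neighbours bears the allyloxy oxygen, and the other bears the long chain. C7 is the inner alkene carbon of the allyl group, and C5 is its terminal methylene.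

B: What makes up the new ring?

A: It holds C4, the ring carbon bearing oxygen, that oxygen, the methylene next to it, and C7. C5 stands outside the ring and carries the unpaired electron in the product.

B: And the long chain, with its two further alkenes and its furan ring?

A: As drawn, it is the same on both sides.

B: How far apart are C7 and C4 at the transition state, and how long is C5-C7 there?

A: The computed structure shows a C7-C4 length of 2.31 Å in the transition state, and beside it a C5-C7 distance of 1.35 Å at the transition state.

B: What does the alkene of the reactant show?

A: It shows a C5-C7 distance of 1.32 Å at the path's start.

B: And the product?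

A: It has a C7-C4 separation of 1.52 Å at the path's end, with C5-C7 of length 1.48 Å at the path's product end.

B: How high is the barrier?

A: Barriers start from the minimum on the reactant side, in gas-phase free energy (298 K, 1 atm, Grimme's treatment of low modes). Both geometries and energies were taken from OrbMol v2 (a neural network potential). In the calculation this step has a barrier that comes to 2.8 kcal/mol. The path was followed from a single initial conformer.

B: Where does the step finish?

A: Computed, it has a -33.2 kcal/mol reaction energy between the minima at either end. The potential approximates ωB97M-V with def2-TZVPD.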